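`C[Si](C)(C)[C:1]#[N+:8][O-:3].C[C:5]#[C:4]Br`

Six molecules differ only in the group on C1: which quantity at the transition state moves along with the barrier when that group is exchanged? It is easy to credit a group with an effect and harder to say what that effect touches. A sceptic asks three things in turn: which bonds are made, what is altered, and which numbers can be laid side by side.

One member, the trimethylsilyl one, runs as `C[Si](C)(C)[C:1]#[N+:8][O-:3].C[C:5]#[C:4]Br>>C[Si](C)(C)[c:1]1[n:8][o:3][c:5](C)[c:4]1Br`. Its two reactants are `C[Si](C)(C)[C:1]#[N+:8][O-:3]` and `C[C:5]#[C:4]Br`. What has to happen can be read from the drawing. The molecule with bromine recurs unchanged in all six members: C4 bears the bromine, C5 bears a methyl group, and a triple bond joins them. The other molecule carries the chain of C1, N8 and O3, with a triple bond between C1 and N8, a positive charge on N8 and a negative charge on O3. Two bonds form, C1-C4 and O3-C5. The reacting atoms C1, N8, O3, C5 and C4 form a ring of five atoms at the transition state. In the product these atoms make up a ring that keeps the bromine on C4 and the methyl group on C5. C1-N8 and C4-C5, drawn triple on the left, are ring bonds on the right.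

What differs from member to member? Only the group on C1, and that atom is one end of the forming bond C1-C4. O3, the atom that closes the other new bond, is two bonds from C1, through N8. Sorted by the atom that joins the group to C1, the members fall into three kinds. In the trimethylsilyl member that atom is silicon. In the 3-chlorophenyl member, `[O-:3][N+:8]#[C:1]c1cccc(Cl)c1`, the 2-chlorophenyl member, `[O-:3][N+:8]#[C:1]c1ccccc1Cl`, and the 3-fluorophenyl member, `[O-:3][N+:8]#[C:1]c1cccc(F)c1`, it is a carbon of a benzene ring that also carries a halogen. The chlorine of the 2-chlorophenyl member stands on the ring carbon next to the one bonded to C1; the halogens of the other two stand on the ring carbon beyond that. In the ethyl member, `CCC#[N+][O-]`, and the cyclopropyl member, `[O-][N+]#CC1CC1`, it is a saturated carbon, and the cyclopropyl group brings a three-membered ring of its own.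

Three kinds of attachment, six groups: that is all the drawings give, and anything beyond it has to come from the calculation. How high is the climb for each member? The terms come with the answer: energies are given in electronic energy at ωB97M-V/def2-TZVP//B3LYP-D3(BJ)/def2-SVP in the gas phase and a barrier is counted from the separated molecules, unless something else is named. Which pairs deserve attention? Those that set the kinds of attachment against one another, and those that stay within one kind. Start with the trimethylsilyl member against the 3-chlorophenyl member: the barrier in electronic energy above the separated molecules at ωB97M-V/def2-TZVP//B3LYP-D3(BJ)/def2-SVP in the gas phase for the 3-chlorophenyl member, 15.5 kcal/mol, is lower than that for the trimethylsilyl member, 20.3 kcal/mol. Next come two further members with a benzene ring: the barrier in electronic energy above the separated molecules at ωB97M-V/def2-TZVP//B3LYP-D3(BJ)/def2-SVP in the gas phase for the 2-chlorophenyl member, 15.0 kcal/mol, and that for the 3-fluorophenyl member, 15.6 kcal/mol, are about the same. The two members with a saturated carbon on C1 complete the set: the barrier in electronic energy above the separated molecules at ωB97M-V/def2-TZVP//B3LYP-D3(BJ)/def2-SVP in the gas phase for the ethyl member, 14.7 kcal/mol, and that for the cyclopropyl member, 14.3 kcal/mol, are about the same. Over all six, the calculation arrives at a range of 6.0 kcal/mol between the lowest and the highest value of the barrier in electronic energy above the separated molecules at ωB97M-V/def2-TZVP//B3LYP-D3(BJ)/def2-SVP in the gas phase in the series.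

What can be asked of any candidate quantity is simple: do its values for the six members stand in the same sequence as the barriers, or do they scatter? Bond orders come into this, and their meaning has to be fixed: the bond orders are of Wiberg's kind, in the IAO basis, at B3LYP-D3(BJ)/def2-SVP. Three candidates are worth testing one at a time: how far the bonds have come, how evenly they change, and how long the forming bonds are.

How far have the bonds come when the top of the climb is reached? As for the place on the path, the transition state is early in all six members. The trimethylsilyl member deserves its own look: the two forming bonds have made 21% of their change in bond order on average at the transition state of the trimethylsilyl member. For comparison, the two forming bonds have made 18% of their change in bond order on average at the transition state of the 3-chlorophenyl member, and the two forming bonds have made 18% of their change in bond order on average at the transition state of the ethyl member.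

An average can hide an imbalance. Are the two forming bonds equally far along? C1-C4 and O3-C5 are about equally far along at the transition state of the 3-chlorophenyl member, and at the transition state of the ethyl member, C1-C4 and O3-C5 are about equally far along.

How evenly do the bonds change in each member? The calculation assigns a synchronicity of 0.87 at the transition state of the trimethylsilyl member, a synchronicity of 0.91 at the transition state of the 3-chlorophenyl member and a synchronicity of 0.90 at the transition state of the 2-chlorophenyl member. The other three carry a synchronicity of 0.91 at the transition state of the 3-fluorophenyl member, a synchronicity of 0.88 at the transition state of the ethyl member and a synchronicity of 0.89 at the transition state of the cyclopropyl member.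

Distances need no convention of the kind that bond orders need: they come straight from the optimised geometry. What are the distances at C1-C4? In rising order of the length of C1-C4 at the transition state: the trimethylsilyl member, 2.22 Å; the 2-chlorophenyl member, 2.26 Å, and the cyclopropyl member, 2.27 Å, and the ethyl member, 2.27 Å, and the 3-chlorophenyl member, 2.28 Å, and the 3-fluorophenyl member, 2.28 Å, about the same.

And at the other new bond, O3-C5? The optimised structures have O3-C5 at 2.27 Å at the transition state of the trimethylsilyl member, O3-C5 at 2.31 Å at the transition state of the 3-chlorophenyl member and O3-C5 at 2.33 Å at the transition state of the 2-chlorophenyl member. The remaining members have O3-C5 at 2.31 Å at the transition state of the 3-fluorophenyl member, O3-C5 at 2.34 Å at the transition state of the ethyl member and O3-C5 at 2.35 Å at the transition state of the cyclopropyl member.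

Does the O3-C5 distance go along with the barrier in these six members?

Among the six members, in every pair that differs in both, the lower barrier in electronic energy above the separated molecules at ωB97M-V/def2-TZVP//B3LYP-D3(BJ)/def2-SVP in the gas phase goes with the longer O3-C5 distance at the transition state.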